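The bonds to be made in `N#CC[N:7]=[N+:3]=[N-:6].Fc1ccccc1C[C:4]#[CH:9]>>N#CC[n:7]1[n:3][n:6][c:4](Cc2ccccc2F)[cH:9]1` are N7-C9 and N6-C4; none is drawn as breaking. As drawn, from left to right, this step is a 1,3-dipolar cycloaddition of an azide to an alkyne. The azide `N#CC[N:7]=[N+:3]=[N-:6]` is a chain of three nitrogens, N7, N3 and N6, with a formal positive charge on the central N3 and a formal negative charge on the terminal N6. N7, at the other end of the chain, carries a methylene group, and that methylene carries a cyano group. The alkyne `[CH:9]#[C:4]Cc1ccccc1F` has its triple bond between C9 and C4. C9 is the terminal carbon and bears one hydrogen. C4 is the inner carbon and bears a methylene group, which links it to a benzene ring; that ring has a fluorine on the carbon next to the point of attachment. The pairing as drawn puts the substituted nitrogen N7 on the terminal carbon and the bare end N6 on the inner carbon. The product `N#CC[n:7]1[cH:9][c:4](Cc2ccccc2F)[n:6][n:3]1` holds a new five-membered ring of three nitrogens and two carbons, in which the C9-C4 bond, triple in the alkyne, is now a ring bond. In that ring N7 bears the cyanomethyl arm and C4 the fluorobenzyl arm, and the formal charges of the azide are gone from the drawing. Both barriers are electronic energies in the gas phase, counted from the complex of the two partners, on geometries from B3LYP-D3(BJ)/def2-SVP. 21.1 kcal/mol at B3LYP-D3(BJ)/def2-SVP, 22.7 kcal/mol at B3LYP-D3(BJ)/def2-TZVP: this step's barrier moves by +1.6 kcal/mol between the two. The moves of 93 steps computed alike in its class have the median +1.9 kcal/mol; the middle eight tenths reach from +1.3 kcal/mol to +2.4 kcal/mol: this step lies inside that span. The barrier at B3LYP-D3(BJ)/def2-TZVP of a next step computed alike is estimated by its barrier at B3LYP-D3(BJ)/def2-SVP with the class's median added, give or take 0.6 kcal/mol: eight of ten or more of the counted steps lay inside. This step's own barriers, 21.1 kcal/mol at B3LYP-D3(BJ)/def2-SVP and 22.7 kcal/mol at B3LYP-D3(BJ)/def2-TZVP, differ by 1.6 kcal/mol; adding the median gives 23.0 kcal/mol and leaves 0.3 kcal/mol: within the allowance. The 93 steps counted include this step.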